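The question: which bonds change in the step `CO[B:9](OC)[CH2:2][C:4](c1ccoc1)=[O:6]>>CO[B:9](OC)[O:6][C:4](c1ccoc1)=[CH2:2]`, and how high is its barrier? The boron atom B9 carries two methoxy groups and is bonded to C2, the methylene carbon of the reactant `CO[B:9]([CH2:2][C:4](=[O:6])c1ccoc1)OC`, which bears two hydrogens. C2 is bonded in turn to the carbonyl carbon C4, and C4 bears O6 as its carbonyl oxygen and a furan ring, joined through the ring's beta carbon. As drawn, from left to right, this step is a 1,3-shift of boron from carbon to oxygen in an alpha-boryl ketone. The four reacting atoms form the chain B9, C2, C4, O6, with boron at one end and the oxygen at the other. B9-C2 is the one bond from boron to carbon in the reactant, and O6 has no bond to boron there. Two bonds are drawn as forming or breaking: B9-O6 forms and B9-C2 breaks. In the same step C2-C4 rises to a double bond and C4-O6 drops to a single bond. The product `[CH2:2]=[C:4]([O:6][B:9](OC)OC)c1ccoc1` has boron bonded to three oxygen atoms, O6 now bridging B9 and C4, and C2 as the methylene end of a new carbon-carbon double bond on C4. One level throughout, B3LYP-D3(BJ)/def2-SVP, gas phase, geometries and harmonic frequencies included; in this class one molecule passes through the saddle point; each barrier is taken from the reactant at its lowest located minimum. A barrier with zero-point energy is the electronic barrier plus the change in the energy that vibrations retain at absolute zero. This step's barrier: 27.6 kcal/mol in electronic energy, 25.7 kcal/mol with zero-point energy; the correction is -1.9 kcal/mol. Over 88 counted steps of the class: a median correction of -1.4 kcal/mol, -2.0 kcal/mol to -0.1 kcal/mol for four in five; this step's correction lies inside that range. On a further step of the class take 1.4 kcal/mol off the electronic barrier and keep a margin of 1.3 kcal/mol: that held in at least four of five counted steps. The rule's answer for this step is 26.2 kcal/mol, the calculated barrier 25.7 kcal/mol; they part by 0.5 kcal/mol: inside the margin.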